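What happens in this step, how high is its barrier, and what should I allow for on a next step of its kind?

Start with what sits on the reacting atoms in `C=[CH:6][C:2](=O)[O:5][C:8](=O)CN>>C=[CH:6][C:8](=O)CN.O=[C:2]=[O:5]`: C6 is the inner carbon of a vinyl group and bears one hydrogen, C2 and C8 are carbonyl carbons, each with its own doubly bonded oxygen, O5 is the oxygen that bridges them, and C8 also carries an aminomethyl group, a methylene bearing a primary amine. The steps classed with this one are steps that start from one molecule, taken from two public data sets and computed anew; they share one pattern of bonds with it: a carbon-carbon bond forms, a carbon-carbon bond breaks, a carbon-oxygen bond breaks and a carbon-oxygen single bond becomes a double bond. Membership goes by the changing bonds and by which of them share an atom, not by what else the molecule bears; the largest member has 10 non-hydrogen atoms.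

Now the step itself. The reactant is a single acid anhydride, with the vinyl group on the C2 side of O5 and the aminomethyl group on the C8 side. Two molecules come out of it, a ketone and carbon dioxide. Between the labelled atoms, C2-C6 breaks, C8-O5 breaks and C8-C6 forms, and C2-O5 rises to a double bond. At the saddle point C2, O5, C8 and C6 form a ring of four atoms. The new bond C8-C6 makes the ketone: C8 now bears the vinyl group in place of O5. C2 now bears two doubly bonded oxygens, O5 being one of them, and that unit is the carbon dioxide.

Electronic energies in the gas phase, barriers from the minimum at the reactant end of the path; both levels on geometries from B3LYP-D3(BJ)/def2-SVP. Between M06-2X/def2-TZVP and ωB97M-V/def2-TZVP this step's barrier moves by -1.5 kcal/mol: from 58.6 kcal/mol to 57.1 kcal/mol. Its class, 107 steps computed alike, has a median of -1.2 kcal/mol for that change, with eight of ten from -2.2 kcal/mol to 0.0 kcal/mol: this step lies inside that span. What to allow for on a next step of this class computed alike: 1.2 kcal/mol around the barrier at M06-2X/def2-TZVP with the class's median added, as in eight of ten or more of these steps. Taken as it is, this step's barrier at M06-2X/def2-TZVP misses the one at ωB97M-V/def2-TZVP by 1.5 kcal/mol; with the median added the sum reads 57.4 kcal/mol and misses by 0.3 kcal/mol: within the allowance. This step belongs to the 107 steps counted.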